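The bonds to make and break carry their atom labels in the drawing: `CC(=O)[C:4]#[N+:3][O-:8].C[C:1](C(F)(F)F)=[CH2:9]>>CC(=O)[C:4]1=[N:3][O:8][C@@:1](C)(C(F)(F)F)[CH2:9]1`. The step drawn here, read from left to right, is a 1,3-dipolar cycloaddition of a nitrile oxide to an alkene. The two new bonds are C4-C9, which joins the carbon bearing the acetyl group to the methylene end of the alkene, and O8-C1, which joins the oxygen to the alkene's substituted end. No bond is lost outright. C4-N3 is drawn triple on the left and double in the product, and C9-C1 drops to a single bond. The first molecule is a short linear unit: the acetyl group on C4, C4 triple-bonded to N3, and O8 on N3, with a formal plus charge on N3 and a formal minus charge on O8. In the second molecule, C9 carries two hydrogens, and C1 bears a methyl group and a trifluoromethyl group. The product is a five-membered ring of C4, N3, O8, C1 and C9, and it carries no formal charges. C1 is a stereocentre in the product, and the drawing gives one hand of it. The structures are the gas-phase ones throughout, and a solvent model is laid on them in single-point calculations; barriers are told in electronic energy, at B3LYP-D3(BJ)/def2-SVP; barriers are heights above the separated molecules. This step's barrier stands at 5.0 kcal/mol in the gas phase and at 5.7 kcal/mol in a conductor-like polarizable continuum model of acetonitrile: a change of +0.7 kcal/mol. In the class as counted, 1,540 steps, this change of medium moves the barrier by +1.6 kcal/mol in the median; +0.8 kcal/mol to +3.0 kcal/mol covers eight of ten steps; this step, itself counted, lies below that span. Should a further step of the class come up, add 1.6 kcal/mol to its barrier in the gas phase to estimate the one in the conductor-like model of acetonitrile, plus or minus 1.4 kcal/mol, the farthest that the span runs from its median; that margin is on the change of medium alone; at 1.4 kcal/mol the margin is over half of the median's 1.6 kcal/mol: the rule says which way the barrier shifts rather than how far. Worked through for this step, 5.0 kcal/mol plus 1.6 kcal/mol equals 6.6 kcal/mol, while the conductor-like model of acetonitrile gives 5.7 kcal/mol; the gap, 0.9 kcal/mol, lies inside the margin; with nothing added the gap would be 0.7 kcal/mol: on this step the rule does worse than leaving the barrier as it is; a step past the span's end nearer the median may still be inside the margin, which goes by the longer side.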